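The question is how high the barrier of `C[S:7]CCc1ccco1.FC(F)(F)[C:5](=[O:3])[O:8][OH:4]>>C[S@:7](CCc1ccco1)=[O:4].FC(F)(F)[C:5]([OH:3])=[O:8]` is, and which of several numbers carries that name. S7 carries a methyl group and a two-carbon chain that ends in a furan ring. O4 is the terminal peroxide oxygen, bonded to H4 and O8. O8 is bonded to C5, which also holds the carbonyl oxygen O3 and a trifluoromethyl group. Two bonds form, S7-O4 and H4-O3, and two break, O4-H4 and O4-O8. In the drawn structures C5-O3 drops to a single bond and O8-C5 rises to a double bond.

The step drawn here, read from left to right, is an oxidation of a sulfide or thiophene at sulfur by a peracid. The barrier is computed for the neutral sulfide and the neutral peracid in the gas phase, so it gives no rate, and this step alone does not show how a sulfide compares with its sulfoxide.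

The forecaster reasoned that the dialkyl sulfide sulfur would be a good nucleophile with an accessible lone pair. The forecaster argued that the trifluoromethyl group on C5 would weaken the O4-O8 bond and make O4 very electrophilic. The forecaster expected a barrier below that of an ordinary alkyl peracid. The forecaster concluded that trading a weak oxygen-oxygen single bond for a very strong sulfur-oxygen bond would be strongly downhill.

The convention comes next: unless something else is named, barriers are counted from the separated molecules and given in electronic energy, in the gas phase, at ωB97M-V/def2-TZVP//B3LYP-D3(BJ)/def2-SVP. For the saddle point the calculation finds a barrier that comes to 5.4 kcal/mol in electronic energy above the separated molecules at ωB97M-V/def2-TZVP//B3LYP-D3(BJ)/def2-SVP in the gas phase. The blind forecast of 11.0 kcal/mol for the barrier in electronic energy above the separated molecules at ωB97M-V/def2-TZVP//B3LYP-D3(BJ)/def2-SVP in the gas phase was 5.6 kcal/mol too high.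

Now the kinds of energy, one after another. Zero-point energy is the first correction, and it brings a barrier that comes to 5.4 kcal/mol in electronic energy with zero-point energy above the separated molecules at ωB97M-V/def2-TZVP//B3LYP-D3(BJ)/def2-SVP in the gas phase. Enthalpy comes with a barrier that comes to 5.4 kcal/mol in enthalpy above the separated molecules at ωB97M-V/def2-TZVP//B3LYP-D3(BJ)/def2-SVP in the gas phase. Free energy is next, with a barrier that comes to 18.7 kcal/mol in free energy (harmonic, 1 atm) above the separated molecules at ωB97M-V/def2-TZVP//B3LYP-D3(BJ)/def2-SVP in the gas phase. The barrier, counted from the separated molecules, rises by 13.3 kcal/mol when free energy (harmonic, 1 atm) takes the place of electronic energy at B3LYP-D3(BJ)/def2-SVP in the gas phase. The treatment of the low modes brings a barrier that comes to 19.4 kcal/mol in free energy (low modes after Grimme, 1 atm) above the separated molecules at ωB97M-V/def2-TZVP//B3LYP-D3(BJ)/def2-SVP in the gas phase.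

The standard state for a dissolved species is a concentration of a mole per litre, where the other convention fixes a pressure of an atmosphere. On that footing the saddle point stands at a barrier that comes to 16.8 kcal/mol in free energy (harmonic, 1 M) above the separated molecules at ωB97M-V/def2-TZVP//B3LYP-D3(BJ)/def2-SVP in the gas phase. The low-mode counterpart is a barrier that comes to 17.5 kcal/mol in free energy (low modes after Grimme, 1 M) above the separated molecules at ωB97M-V/def2-TZVP//B3LYP-D3(BJ)/def2-SVP in the gas phase.

The separated molecules are one zero of the count, and the complex that the two partners form at the reactant end of the path is another. From that complex the saddle point lies at a barrier that comes to 14.1 kcal/mol in electronic energy above the complex of the two partners at ωB97M-V/def2-TZVP//B3LYP-D3(BJ)/def2-SVP in the gas phase. Now the distance between the two zeros. Counted from the complex of the two partners the barrier in electronic energy at B3LYP-D3(BJ)/def2-SVP in the gas phase is 13.4 kcal/mol higher than counted from the separated molecules. Keep basis-set superposition in mind: with a double-zeta basis, partners that sit close use each other's basis functions, so the complex and the saddle point both come out a few kcal/mol too low relative to the separated molecules.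

Last comes where the step leads. The step shows a -47.7 kcal/mol reaction energy in electronic energy between the separate, relaxed molecules of the two sides at ωB97M-V/def2-TZVP//B3LYP-D3(BJ)/def2-SVP in the gas phase. The blind forecast of -52.0 kcal/mol for the reaction energy in electronic energy between the separate, relaxed molecules of the two sides at ωB97M-V/def2-TZVP//B3LYP-D3(BJ)/def2-SVP in the gas phase was 4.3 kcal/mol too low. The path shows a -57.1 kcal/mol reaction energy in electronic energy between the minima at the two ends of the path at ωB97M-V/def2-TZVP//B3LYP-D3(BJ)/def2-SVP in the gas phase. The same path carries a -48.1 kcal/mol reaction energy in electronic energy between the minima at the two ends of the path at B3LYP-D3(BJ)/def2-SVP in the gas phase.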